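The bonds to be made in `C/[N:4]=[CH:8]\C.N/[CH:2]=[CH:1]/O>>C[N:4]1[CH:8](C)[CH:1](O)[CH:2]1N` are C8-C1 and N4-C2. None is broken outright. C1-C2 drops to a single bond, and C8-N4 drops to a single bond. The structures show what each new bond joins. N4 and C8 each carry a methyl group in one partner, while C2 carries an amino group and C1 a hydroxyl group in the other. Each end of one double bond finds a partner at an end of the other, and the product is a four-membered ring of N4, C8, C1 and C2, with C2 bonded to N4 and C1 bonded to C8.

The reacting atoms form a ring of four atoms at the saddle point. That saddle point and the minima on both sides were optimised at B3LYP-D3(BJ)/def2-SVP in the gas phase; every other level discussed here is a single point on those geometries. How high does the saddle point lie above the two separated molecules? And how far does that figure differ from level to level, with the geometries left as they are? For what comes, energies are given in electronic energy at B3LYP-D3(BJ)/def2-SVP in the gas phase, unless something else is named, and a barrier is counted from the separated molecules.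

Start with the shifts, one level at a time. Going from B3LYP-D3(BJ)/def2-SVP to B3LYP/def2-SVP//B3LYP-D3(BJ)/def2-SVP, in electronic energy in the gas phase, raises the barrier, counted from the separated molecules, by 6.9 kcal/mol. Two further levels share a basis set of their own, and each has its own functional. Taking these two in turn, going from B3LYP-D3(BJ)/def2-SVP to M06-2X/def2-TZVP//B3LYP-D3(BJ)/def2-SVP, in electronic energy in the gas phase, raises the barrier, counted from the separated molecules, by 4.2 kcal/mol. For the remaining one, going from B3LYP-D3(BJ)/def2-SVP to ωB97M-V/def2-TZVP//B3LYP-D3(BJ)/def2-SVP, in electronic energy in the gas phase, raises the barrier, counted from the separated molecules, by 3.1 kcal/mol.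

What remains is the height of the barrier at each level, in the same order, with the geometry's own level at the head. With the saddle point and the minima on both sides kept as optimised at B3LYP-D3(BJ)/def2-SVP, the barrier in electronic energy above the separated molecules in the gas phase comes to 48.7 kcal/mol at B3LYP-D3(BJ)/def2-SVP, 55.6 kcal/mol at B3LYP/def2-SVP, 52.9 kcal/mol at M06-2X/def2-TZVP and 51.8 kcal/mol at ωB97M-V/def2-TZVP.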